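Question: how high is the barrier of this step at three levels of theory that share their optimised structures?

The groups on the reacting atoms can be read off the drawing, `Clc1ccc([N:1]=[N+:4]=[N-:9])cc1.CCO[C:6]#[CH:2]>>CCO[c:6]1[n:9][n:4][n:1](-c2ccc(Cl)cc2)[cH:2]1`. In the azide, N1 carries a benzene ring with a chlorine atom para to it, N4 stands in the middle of the chain with a formal positive charge, and N9 stands at the end with a formal negative charge. On the triple bond, C6 carries the ethoxy group through its oxygen, and C2 carries a hydrogen atom. In the reactants, C2-C6 is drawn as a triple bond and N4-N9 as a double bond. The product has N1 bonded to C2 and N9 bonded to C6, so two new bonds form, N1-C2 and N9-C6, and the atoms N1, N4, N9, C6 and C2 make up a five-membered ring.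

As drawn, from left to right, this step is a 1,3-dipolar cycloaddition of an azide to an alkyne.

The saddle point of this step and the minima on both sides were optimised at B3LYP-D3(BJ)/def2-SVP. The levels ωB97X-D/def2-SVP and ωB97X-D/def2-TZVP are single points on those geometries. What does ωB97X-D/def2-SVP do to the barrier, and what does ωB97X-D/def2-TZVP do? How high is the barrier at each level, and how large is the reaction energy?

The setting, unless another is named: electronic energy, B3LYP-D3(BJ)/def2-SVP, the gas phase, with a barrier measured from the separated molecules. Start with the single point that keeps the basis set of the optimisation. Set against B3LYP-D3(BJ)/def2-SVP, ωB97X-D/def2-SVP//B3LYP-D3(BJ)/def2-SVP raises the barrier, counted from the separated molecules, by 4.9 kcal/mol; both barriers are in electronic energy in the gas phase. The other single point changes the basis set as well. Set against B3LYP-D3(BJ)/def2-SVP, ωB97X-D/def2-TZVP//B3LYP-D3(BJ)/def2-SVP raises the barrier, counted from the separated molecules, by 8.7 kcal/mol; both barriers are in electronic energy in the gas phase.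

Now the barriers themselves, in the same order of levels. The step has a barrier of 15.4 kcal/mol at B3LYP-D3(BJ)/def2-SVP in the gas phase, in electronic energy, above the separated molecules. Next in the order comes a barrier of 20.3 kcal/mol at ωB97X-D/def2-SVP//B3LYP-D3(BJ)/def2-SVP in the gas phase, in electronic energy, above the separated molecules. The last of the three is a barrier of 24.1 kcal/mol at ωB97X-D/def2-TZVP//B3LYP-D3(BJ)/def2-SVP in the gas phase, in electronic energy, above the separated molecules.

The remaining question concerns the whole step, from the two reactants to the product with its new ring. The calculation yields a reaction energy of -78.6 kcal/mol at B3LYP-D3(BJ)/def2-SVP in the gas phase, in electronic energy, between the separate, relaxed molecules of the two sides. Next comes a reaction energy of -85.2 kcal/mol at ωB97X-D/def2-SVP//B3LYP-D3(BJ)/def2-SVP in the gas phase, in electronic energy, between the separate, relaxed molecules of the two sides. The last of the three is a reaction energy of -77.7 kcal/mol at ωB97X-D/def2-TZVP//B3LYP-D3(BJ)/def2-SVP in the gas phase, in electronic energy, between the separate, relaxed molecules of the two sides.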